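`C[C:5]1=[C:7](c2c(F)c(F)c(F)c(F)c2F)[CH2:1][O:8][S@@:4](=O)[CH2:6]1`

On the board we have a six-membered ring of S4, O8, C1, C7, C5 and C6, and we start with what sits on it. C7 carries the pentafluorophenyl group, C5 carries a methyl group, and S4 carries a second oxygen outside the ring. C1 is a methylene between C7 and O8, and C6 is a methylene between C5 and S4. C5 and C7 share the ring's double bond. Written out with its labels, the step is `C[C:5]1=[C:7](c2c(F)c(F)c(F)c(F)c2F)[CH2:1][O:8][S@@:4](=O)[CH2:6]1>>C[C:5]([C:7](c1c(F)c(F)c(F)c(F)c1F)=[CH2:1])=[CH2:6].O=[S:4]=[O:8]`. As drawn, from left to right, this step is a retro-hetero-Diels-Alder loss of sulfur dioxide from a sultine to a diene.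

We read off the changes. C6-S4 and C1-O8 break. C5-C7 drops to a single bond, while C6-C5 and C7-C1 rise to double bonds, and O8-S4 rises to a double bond in the departing sulfur dioxide.

What should the climb look like from the structures alone? The forecaster thought the ring would be held together weakly. It expected the carbon-oxygen bond and the carbon-sulfur bond to be long and polarizable. It also expected the sulfur to gain stabilization on becoming the doubly bonded sulfur of sulfur dioxide. The forecaster judged the barrier from these points.

For the end of the step, the forecaster reasoned that breaking two single bonds should nearly balance gaining one pi bond and the strong second sulfur-oxygen pi bond. It expected the methyl and aryl groups to twist the diene, so that the diene would gain little conjugative stabilization. The forecaster concluded that the step should lie uphill in electronic energy.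

To put a number on the climb, we first fix our convention. Unless something else is named, an energy here is an electronic energy at ωB97M-V/def2-TZVP on geometries from B3LYP-D3(BJ)/def2-SVP in the gas phase, and a barrier is counted from the reactant at its lowest located minimum. The path computed for this step runs through the exo saddle point, though the endo one is lower in energy. The calculation gives a barrier of 27.7 kcal/mol in electronic energy above the reactant at its lowest located minimum at ωB97M-V/def2-TZVP//B3LYP-D3(BJ)/def2-SVP in the gas phase. Concerning the height of the climb, the blind forecast of 26.0 kcal/mol for the barrier in electronic energy above the reactant at its lowest located minimum at ωB97M-V/def2-TZVP//B3LYP-D3(BJ)/def2-SVP in the gas phase came out 1.7 kcal/mol too low, which counts as a hit.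

This path offers a second starting point, and from it we read a barrier of 25.8 kcal/mol in electronic energy above the minimum at the reactant end of the path at ωB97M-V/def2-TZVP//B3LYP-D3(BJ)/def2-SVP in the gas phase.

Next we change the method and leave the structures alone. With the saddle point and the minima on both sides kept as optimised at B3LYP-D3(BJ)/def2-SVP, the barrier in electronic energy above the reactant at its lowest located minimum in the gas phase comes to 22.8 kcal/mol at B3LYP-D3(BJ)/def2-SVP, 21.9 kcal/mol at B3LYP-D3(BJ)/6-31G(d), 28.8 kcal/mol at PBE0-D3(BJ)/def2-SVP and 27.7 kcal/mol at ωB97M-V/def2-TZVP. We set two of these entries against the geometry's own level. Going from B3LYP-D3(BJ)/def2-SVP to B3LYP-D3(BJ)/6-31G(d)//B3LYP-D3(BJ)/def2-SVP, in electronic energy in the gas phase, moves the barrier, counted from the reactant at its lowest located minimum, by 0.9 kcal/mol, which counts as about the same. Going from B3LYP-D3(BJ)/def2-SVP to PBE0-D3(BJ)/def2-SVP//B3LYP-D3(BJ)/def2-SVP, in electronic energy in the gas phase, raises the barrier, counted from the reactant at its lowest located minimum, by 6.0 kcal/mol.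

Last, we surround the molecule with a continuum, taking two models for each of two solvents. Going from the gas phase to a conductor-like polarizable continuum model of acetonitrile at B3LYP-D3(BJ)/def2-SVP, in electronic energy, moves the barrier, counted from the reactant at its lowest located minimum, by 0.0 kcal/mol, which counts as about the same, and going from the gas phase to the SMD (solvation model based on density) continuum model of acetonitrile at B3LYP-D3(BJ)/def2-SVP, in electronic energy, moves the barrier, counted from the reactant at its lowest located minimum, by 0.2 kcal/mol, which counts as about the same. The other solvent comes next: going from the gas phase to a conductor-like polarizable continuum model of toluene at B3LYP-D3(BJ)/def2-SVP, in electronic energy, moves the barrier, counted from the reactant at its lowest located minimum, by 0.0 kcal/mol, which counts as about the same, and going from the gas phase to the SMD (solvation model based on density) continuum model of toluene at B3LYP-D3(BJ)/def2-SVP, in electronic energy, moves the barrier, counted from the reactant at its lowest located minimum, by 0.3 kcal/mol, which counts as about the same.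

Now we turn to where the step leads. We find a reaction energy of 5.5 kcal/mol in electronic energy between the minima at the two ends of the path at ωB97M-V/def2-TZVP//B3LYP-D3(BJ)/def2-SVP in the gas phase. We also find a reaction energy of 8.0 kcal/mol in electronic energy between the minima at the two ends of the path at B3LYP-D3(BJ)/def2-SVP in the gas phase. The calculation adds a reaction energy of 10.6 kcal/mol in electronic energy between the separate, relaxed molecules of the two sides at ωB97M-V/def2-TZVP//B3LYP-D3(BJ)/def2-SVP in the gas phase. The blind forecast of 4.0 kcal/mol for the reaction energy in electronic energy between the separate, relaxed molecules of the two sides at ωB97M-V/def2-TZVP//B3LYP-D3(BJ)/def2-SVP in the gas phase came out 6.6 kcal/mol too low.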